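Notes to self on the four ways these two partners can join. Start with the drawings. The diene is `N#C[C:9]([CH:1]=[CH2:8])=[CH2:3]`: a cyano group sits on C9, C9 is bonded directly to the methylene end C3, and the other methylene end, C8, is linked to C9 through C1. The alkene partner is `N#C[CH:7]=[CH2:2]`: C7 carries the second cyano group and C2 is a bare methylene end.

Two bonds form, and the ends can pair up in two ways. The meta pairing makes C8-C2 and C3-C7, as drawn in `N#C[C:9]([CH:1]=[CH2:8])=[CH2:3].N#C[CH:7]=[CH2:2]>>N#C[C:9]1=[CH:1][CH2:8][CH2:2][C@H:7](C#N)[CH2:3]1`. The para pairing makes C8-C7 and C3-C2. Either way the product has a six-membered ring with one double bond: C1-C9 rises to a double bond, while C8-C1, C9-C3 and C2-C7 each drop to a single bond.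

Each pairing also comes in an exo and an endo form, which gives four named paths: exo meta to `N#C[C:9]1=[CH:1][CH2:8][CH2:2][C@H:7](C#N)[CH2:3]1`, endo para to `N#C[C:9]1=[CH:1][CH2:8][C@H:7](C#N)[CH2:2][CH2:3]1`, endo meta to `N#C[C:9]1=[CH:1][CH2:8][CH2:2][C@@H:7](C#N)[CH2:3]1` and exo para to `N#C[C:9]1=[CH:1][CH2:8][C@@H:7](C#N)[CH2:2][CH2:3]1`. Within a pairing, the drawn products are mirror images, but the configuration drawn at C7 is arbitrary: each path gives both enantiomers.

Open questions: how far has each new bond come at each transition state, how high is each barrier, and can the four be told apart at all?

Convention for bond progress: bond orders are Wiberg bond orders in the IAO basis, at B3LYP-D3(BJ)/def2-SVP. For energies, energies are given in electronic energy at ωB97M-V/def2-TZVP//B3LYP-D3(BJ)/def2-SVP in the gas phase and a barrier is counted from the separated molecules, unless something else is named.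

Start with exo meta. The optimised saddle point has 2.17 Å for C8-C2 and 2.39 Å for C3-C7 at the transition state of the exo meta path. There, C8-C2 has covered 40% of the way to its product bond order, and C3-C7 has covered 30% of the way to its product bond order. The calculation gives a barrier on the exo meta path of 19.0 kcal/mol in electronic energy above the separated molecules at ωB97M-V/def2-TZVP//B3LYP-D3(BJ)/def2-SVP in the gas phase.

Now endo para, with the other pairing of ends. Its saddle point has 2.50 Å for C8-C7 and 2.11 Å for C3-C2 at the transition state of the endo para path. Here, C8-C7 has covered 25% of the way to its product bond order, and C3-C2 has covered 43% of the way to its product bond order. This path has a barrier on the endo para path of 19.6 kcal/mol in electronic energy above the separated molecules at ωB97M-V/def2-TZVP//B3LYP-D3(BJ)/def2-SVP in the gas phase.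

Back to the meta pairing for endo meta. The optimised structure has 2.20 Å for C8-C2 and 2.37 Å for C3-C7 at the transition state of the endo meta path. At this point, C8-C2 has covered 38% of the way to its product bond order, and C3-C7 has covered 30% of the way to its product bond order. The path shows a barrier on the endo meta path of 20.6 kcal/mol in electronic energy above the separated molecules at ωB97M-V/def2-TZVP//B3LYP-D3(BJ)/def2-SVP in the gas phase.

Exo para remains. Its saddle point has 2.54 Å for C8-C7 and 2.07 Å for C3-C2 at the transition state of the exo para path. At this geometry, C8-C7 has covered 25% of the way to its product bond order, and C3-C2 has covered 45% of the way to its product bond order. This one comes to a barrier on the exo para path of 18.7 kcal/mol in electronic energy above the separated molecules at ωB97M-V/def2-TZVP//B3LYP-D3(BJ)/def2-SVP in the gas phase.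

Now the four side by side. All four paths span a range of 1.9 kcal/mol between the lowest and the highest value of the barrier in electronic energy above the separated molecules at ωB97M-V/def2-TZVP//B3LYP-D3(BJ)/def2-SVP in the gas phase in the series. Taking the two exo paths, the barrier in electronic energy above the separated molecules at ωB97M-V/def2-TZVP//B3LYP-D3(BJ)/def2-SVP in the gas phase of the exo meta path and that of the exo para path lie 0.3 kcal/mol apart, which counts as about the same. The exo para path and the exo meta path lie too close to name a winner. Setting exo para beside endo para, the barrier in electronic energy above the separated molecules at ωB97M-V/def2-TZVP//B3LYP-D3(BJ)/def2-SVP in the gas phase of the endo para path and that of the exo para path lie 0.9 kcal/mol apart, which counts as about the same. For the remaining pair of paths in the middle of this comparison, the barrier in electronic energy above the separated molecules at ωB97M-V/def2-TZVP//B3LYP-D3(BJ)/def2-SVP in the gas phase on the endo para path, 19.6 kcal/mol, and that on the exo meta path, 19.0 kcal/mol, are about the same. Setting exo para beside endo meta, from the exo para path to the endo meta path the barrier in electronic energy above the separated molecules at ωB97M-V/def2-TZVP//B3LYP-D3(BJ)/def2-SVP in the gas phase goes up by 1.9 kcal/mol, from 18.7 kcal/mol to 20.6 kcal/mol.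

What about the products? In rising order of the reaction energy in electronic energy between the separate, relaxed molecules of the two sides at ωB97M-V/def2-TZVP//B3LYP-D3(BJ)/def2-SVP in the gas phase: the endo meta path, -48.8 kcal/mol, and the endo para path, -48.8 kcal/mol, and the exo meta path, -48.8 kcal/mol, and the exo para path, -48.8 kcal/mol, about the same.

Then the transition states themselves, one question at a time. How do the two new bonds stand in the para pairing? At the transition state of the exo para path, C8-C7 is less advanced than C3-C2, and at the transition state of the endo para path, C3-C2 is further along than C8-C7. How do the distances stand in the meta pairing? C3-C7 at the transition state of the endo meta path, 2.37 Å, is longer than C8-C2, 2.20 Å, and C3-C7 at the transition state of the exo meta path, 2.39 Å, is longer than C8-C2, 2.17 Å. And where along the path do these saddle points sit? In the calculation, the transition state is early in all four paths.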